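`C[n:8]1[n:9][n:5][c:6](CC(F)F)[n:4]1`

I start with the ring. It has five atoms: N8, N9, N5, C6 and N4. A methyl group sits on N8. A difluoroethyl group sits on C6. N8 is bonded to N9 and N4. C6 is bonded to N5 and N4. N9 and N5 carry no group. Now the reaction as drawn: `C[n:8]1[n:9][n:5][c:6](CC(F)F)[n:4]1>>C[N-:8][N+:4]#[C:6]CC(F)F.[N:9]#[N:5]`. As drawn, from left to right, this step is a loss of dinitrogen from a 2,5-disubstituted tetrazole to a nitrile imine.

I read off the bonds. C6-N5 breaks. N8-N9 breaks. That makes two bonds broken, and the ring is gone. N9 and N5 leave as `N#N`. N8, N4 and C6 stay joined in `C[N-][N+]#CCC(F)F`, with the methyl group on one end and the difluoroethyl group on the other.

Next, what a forecaster reasoned from these structures. The forecaster reasoned that the loss of ring bonding would dominate the barrier. The forecaster expected a single passage over one transition state, with no intermediate. It reasoned, mistakenly, that C6-N5 would be the weaker of the two breaking bonds; the N-N bond, N8-N9, is the weaker one. The forecaster argued that stretching C6-N5 would let N4 and C6 begin to build triple-bond character. It expected C6-N5 to lengthen earlier and N8-N9 to follow. It thought the step would be roughly thermoneutral to mildly uphill. It concluded that the transition state should sit near the middle of the path.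

Now I follow the path. I have three things to settle: the place of the top, its height, and the motion of the two breaking bonds. Barriers are counted from the minimum at the reactant end of the path; unless something else is named they are given in electronic energy, in the gas phase, at B3LYP-D3(BJ)/def2-SVP. By bond order is meant the Wiberg bond order in the IAO basis, by charge the IAO charge. The bonds I watch are C6-N5 and N8-N9. 48% into the stretch of the path in which the bonds change, the electronic energy at B3LYP-D3(BJ)/def2-SVP in the gas phase stands at 43.6 kcal/mol above the minimum at the reactant end of the path; C6-N5 is 1.65 Å long (bond order 0.74), N8-N9 is 2.10 Å long (0.44).

I go on to the top. Where does the transition state lie? The transition state lies at 57% of the stretch of the path in which the bonds change. The blind forecast that the transition state would be central does not hold: judged by how far the bond changes have come, the transition state is late.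

Next, the height. The calculation finds a barrier of 45.6 kcal/mol in electronic energy above the minimum at the reactant end of the path at B3LYP-D3(BJ)/def2-SVP in the gas phase. It also gives a barrier of 52.8 kcal/mol in electronic energy above the minimum at the reactant end of the path at ωB97M-V/def2-TZVP//B3LYP-D3(BJ)/def2-SVP in the gas phase. The blind forecast of 42.0 kcal/mol for the barrier in electronic energy above the minimum at the reactant end of the path at B3LYP-D3(BJ)/def2-SVP in the gas phase lies 3.6 kcal/mol under the calculated value.

I turn to the two breaking bonds. Do they change together or one after the other? The blind forecast that C6-N5 would change before N8-N9 along the path has the numbers leaning against it: they put N8-N9 ahead, though not by enough on every measure for a firm call. How many stages does the path have? The forecast that the path would run in one stage holds: the path runs in one stage.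

I check C6-N5 and N8-N9 once more. 100% into the stretch of the path in which the bonds change, the electronic energy at B3LYP-D3(BJ)/def2-SVP in the gas phase stands at 33.2 kcal/mol above the minimum at the reactant end of the path; C6-N5 is 2.48 Å long (bond order 0.07), N8-N9 is 2.55 Å long (0.07). At 100% of that stretch the path is not yet at its end: the energy there lies 7.8 kcal/mol above the minimum at the product end of the path. The whole step has a 25.4 kcal/mol reaction energy in electronic energy between the minima at the two ends of the path at B3LYP-D3(BJ)/def2-SVP in the gas phase. At this level, the step is further uphill than the forecaster's guess of roughly thermoneutral to mildly uphill.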